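`O=c1o[cH:6][c:7](C(F)(F)F)[cH:9][cH:1]1.FC(F)[C:8]#[CH:4]>>O=C1O[C@H:6]2[C:7](C(F)(F)F)=[CH:9][C@@H:1]1[C:8](C(F)F)=[CH:4]2`

`O=c1o[cH:6][c:7](C(F)(F)F)[cH:9][cH:1]1.O=[N+]([O-])c1ccc([C:8]#[CH:4])cc1>>O=C1O[C@H:6]2[C:7](C(F)(F)F)=[CH:9][C@@H:1]1[C:8](c1ccc([N+](=O)[O-])cc1)=[CH:4]2`

Taken from left to right as drawn, the one reaction is a Diels-Alder reaction of a 2-pyrone with an alkyne and so is the other.

Single change between the two: the group on C8, a difluoromethyl group in the difluoromethyl member and a 4-nitrophenyl group in the 4-nitrophenyl member. Left-hand side of each member: two molecules, the pyrone with its trifluoromethyl group on C7, and a terminal alkyne with C8 triple-bonded to C4 and a hydrogen on C4. Right-hand side of each: one bicyclic molecule. Two bonds form, C1-C8 and C6-C4, and no bond breaks as drawn, so every atom of the left-hand side is still there on the right. What is gone is multiple bonding. C8-C4 is triple on the left and double on the right. In the old pyrone ring, C9-C7 is a double bond on the right, while C1-C9 and C7-C6 are single bonds. The carbonyl carbon and the ring oxygen now bridge C1 and C6. The right-hand side also holds a new six-membered ring made of carbon alone. Now the position of the changed group: on both sides it stands directly on C8, an atom whose bonds change. On the left, C4 is its one carbon neighbour in the alkyne. On the right, C8 is bonded to C1 as well, and the group is one atom away from both C1 and C4. In the 4-nitrophenyl member, the nitro group is further off, para on the benzene ring.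

Reaction energies are ranked with their signs, the more negative being the lower, and not ranked at 1.0 kcal/mol or less apart; reactants and products keep the structures optimised at B3LYP-D3(BJ)/def2-SVP, where their harmonic frequencies are computed as well; neither the level nor the medium changes: each number is a reaction energy at B3LYP-D3(BJ)/def2-SVP in the gas phase; one definition serves both members: right-hand side less left-hand side, taken between the separate, relaxed molecules of the two sides; free energy is meant at 298.15 K, with each molecule as an ideal gas at 1 atm; a product that is one molecule has less free motion than the two reactants had, and only the free energy counts that loss of entropy.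

In electronic energy the difluoromethyl member shows a reaction energy of -43.6 kcal/mol, the 4-nitrophenyl member one of -38.1 kcal/mol, so that the difluoromethyl member lies 5.5 kcal/mol lower.

The difluoromethyl member has a reaction energy of -25.4 kcal/mol in free energy, the 4-nitrophenyl member one of -20.2 kcal/mol; the two differ by 5.2 kcal/mol, with the difluoromethyl member the lower.

The 4-nitrophenyl member's reaction energy less the difluoromethyl member's equals the energy of an exchange on paper, in which the 4-nitrophenyl member's reaction runs forwards and the difluoromethyl member's backwards.

The difluoromethyl member's reaction energy shifts by +18.2 kcal/mol between electronic energy and free energy; the 4-nitrophenyl member's shifts by +17.9 kcal/mol; the difference between the two changes by 0.3 kcal/mol, from +5.5 kcal/mol to +5.2 kcal/mol.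

In this class, where 533 pairs of 315 reactions are counted, this change of the kind of energy shifts a reaction energy by 17.9 kcal/mol and the difference within a pair by 0.6 kcal/mol, median sizes; in eight pairs out of ten the difference changes by at most 1.9 kcal/mol; a lower member can be named in electronic energy in 414 pairs: in free energy the same member is lower in 359, the other in 2, and the call is too close in 53; this pair is part of that count.

For a pair of the class that was not counted, take the difference as it stands in electronic energy and use that value in free energy: eight pairs out of ten stay within 1.9 kcal/mol; in 359 of the 414 ranked pairs the lower member stays the same; for a single reaction energy the median shift is 17.9 kcal/mol, two times the difference's 0.6 kcal/mol or more; the counts compare one setting with the other and give no verdict on the harmonic treatment.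

The rule, applied to this pair, misses by 0.3 kcal/mol, within the 1.9 kcal/mol allowed; and the difluoromethyl member keeps the lower reaction energy from electronic energy to free energy.

How often such an estimate holds was counted on some computed cases of the class; for further cases it may hold less often.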